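The reactant end of the path holds two separate partners, and all that happens here has to be read from them. One is `CC(C)/[CH:1]=[N+:3](/C)[CH2-:9]`: C1 carries a hydrogen and an isopropyl group and is drawn doubly bonded to N3, and N3 also bears a methyl group and the methylene carbon C9. The drawing places a plus sign on N3 and a minus sign on C9, so the two signs stand on neighbouring atoms of the chain C1, N3, C9. The other partner is `OC[C:4]#[CH:7]`: C4 and C7 are joined by a triple bond, C4 bears the hydroxymethyl group, and C7 bears a hydrogen. At this end C1 and C7 are unconnected, and so are C9 and C4.

The step as drawn is `CC(C)/[CH:1]=[N+:3](/C)[CH2-:9].OC[C:4]#[CH:7]>>CC(C)[C@H:1]1[N:3](C)[CH2:9][C:4](CO)=[CH:7]1`. As drawn, from left to right, this step is a 1,3-dipolar cycloaddition of an azomethine ylide to an alkyne.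

The drawing of the product, `CC(C)[C@H:1]1[N:3](C)[CH2:9][C:4](CO)=[CH:7]1`, shows what must change. C1-C7 and C9-C4 form, and each of these two new bonds joins one partner to the other, which closes a five-membered ring of C1, N3, C9, C4 and C7. C1-N3 drops to a single bond. C4 and C7 are joined by a double bond in the ring, with the hydroxymethyl group on C4 and a hydrogen on C7. N3 is bonded to C1, C9 and the methyl group, and the drawing of the product has no sign on any atom. C1 now bears four different groups: hydrogen, isopropyl, N3 and C7.

The drawings leave open the way between these two ends, and two conventions come in here. Unless something else is named, an energy here is an electronic energy at B3LYP-D3(BJ)/def2-SVP in the gas phase and a barrier is counted from the complex of the two partners. Also, bond orders are Wiberg bond orders in the IAO basis.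

The atoms to watch are the two pairs, C1 with C7 and C9 with C4. Once 1% of the stretch of the path in which the bonds change lies behind, the electronic energy at B3LYP-D3(BJ)/def2-SVP in the gas phase has come to 1.2 kcal/mol above the complex of the two partners; C1-C7 measures 2.76 Å (bond order 0.08), C9-C4 measures 2.81 Å (0.08).

Where on this stretch does the transition state lie? The transition state comes at 23% of the stretch of the path in which the bonds change. How high does it stand? The computed path has a 2.4 kcal/mol barrier above the complex of the two partners, in electronic energy at B3LYP-D3(BJ)/def2-SVP in the gas phase. Beside it stands a 3.5 kcal/mol barrier above the complex of the two partners, in electronic energy at ωB97M-V/def2-TZVP//B3LYP-D3(BJ)/def2-SVP in the gas phase. What share of their change in bond order do the forming bonds show at that point? At the transition state the two forming bonds stand, on average, at 17% of their change in bond order; under 40% counts as early and over 60% as late, so it is early; the per cent of the stretch measures something else, the place on the way. And how do C1-C7 and C9-C4 compare there? At the transition state, C1-C7 and C9-C4 are about equally far along.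

Along the whole stretch, do C1-C7 and C9-C4 change together or one after the other? Along the path C1-C7 and C9-C4 change together. At which place on the stretch has each of them made half of its change? C1-C7 has made half of its change by 49% of the stretch of the path in which the bonds change, and C9-C4 has made half of its change by 50% of that stretch. The path runs in one stage.

The same two pairs, C1 with C7 and C9 with C4, are the atoms to read once more. Once 100% of the stretch of the path in which the bonds change lies behind, the electronic energy at B3LYP-D3(BJ)/def2-SVP in the gas phase has come to 62.0 kcal/mol below the complex of the two partners; C1-C7 measures 1.60 Å (bond order 0.96), C9-C4 measures 1.56 Å (0.96). The path goes on beyond the point at 100% of that stretch: the energy there is still 17.9 kcal/mol above the minimum at the product end of the path. For the step, the calculation gives a -79.9 kcal/mol reaction energy between the minima at the two ends of the path, in electronic energy at B3LYP-D3(BJ)/def2-SVP in the gas phase.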